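Look at the ring in `C[N:4]1[C:1](=O)[C@H:7](C)[C@H:8]1C` with me and read the groups off it. It is a ring of four atoms as drawn: N4, C1, C7 and C8. N4 carries a methyl group. C1 is the carbonyl carbon, with its oxygen outside the ring. C7 bears a methyl group and a hydrogen, and C8 does too. What sits next to what? N4 is bonded to C1 on one side and to C8 on the other; C7 lies between C1 and C8.

Now look at the products, `C/[N:4]=[CH:8]\C` and `C[CH:7]=[C:1]=O`. N4 and C8 stay in one molecule, C7 and C1 in the other. Which bonds have to go? C8-C7 breaks and N4-C1 breaks. What do the remaining two ring bonds do? C8-N4 rises to a double bond, and C7-C1 rises to a double bond, so that C1 ends up doubly bonded on both sides, to C7 and to its oxygen. At the saddle point the reacting atoms form a ring of four atoms.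

That is all the drawing tells you. How high is the barrier for taking this ring apart? And how does the number differ when the energy is taken at another level on the same set of optimised structures? Before any energy you need the convention: the level is B3LYP-D3(BJ)/def2-SVP in the gas phase and the energies are given in electronic energy, unless something else is named; a barrier is counted from the minimum at the reactant end of the path.

Start with the shifts, and take the dispersion term by itself: at B3LYP-D3(BJ)/def2-SVP, in electronic energy, the D3(BJ) dispersion term lowers the barrier, counted from the minimum at the reactant end of the path, by 1.1 kcal/mol. What does the next level do? Here set against B3LYP-D3(BJ)/def2-SVP, M06-2X/def2-TZVP//B3LYP-D3(BJ)/def2-SVP raises the barrier, counted from the minimum at the reactant end of the path, by 2.0 kcal/mol, both in electronic energy in the gas phase. And the remaining one? In that case set against B3LYP-D3(BJ)/def2-SVP, ωB97M-V/def2-TZVP//B3LYP-D3(BJ)/def2-SVP raises the barrier, counted from the minimum at the reactant end of the path, by 4.3 kcal/mol, both in electronic energy in the gas phase.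

Now you can put the barriers themselves side by side, and keep in mind that every other level is a single point on the optimised structures: with the saddle point and the minima on both sides kept as optimised at B3LYP-D3(BJ)/def2-SVP, the barrier in electronic energy above the minimum at the reactant end of the path in the gas phase comes to 68.3 kcal/mol at B3LYP-D3(BJ)/def2-SVP, 69.4 kcal/mol at B3LYP/def2-SVP, 70.3 kcal/mol at M06-2X/def2-TZVP and 72.6 kcal/mol at ωB97M-V/def2-TZVP.

What about the two ends of the path, ring on one side, the two fragments on the other? For the geometry's own level the calculation finds a reaction energy in electronic energy between the minima at the two ends of the path at B3LYP-D3(BJ)/def2-SVP in the gas phase that comes to 39.7 kcal/mol. Leaving the dispersion term out, you get a reaction energy in electronic energy between the minima at the two ends of the path at B3LYP/def2-SVP//B3LYP-D3(BJ)/def2-SVP in the gas phase that comes to 38.4 kcal/mol. Next in the same order stands a reaction energy in electronic energy between the minima at the two ends of the path at M06-2X/def2-TZVP//B3LYP-D3(BJ)/def2-SVP in the gas phase that comes to 38.1 kcal/mol. The list closes with a reaction energy in electronic energy between the minima at the two ends of the path at ωB97M-V/def2-TZVP//B3LYP-D3(BJ)/def2-SVP in the gas phase that comes to 39.8 kcal/mol.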